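Which groups sit on the reacting atoms? The reactant `COc1ccc([C:2]2=[C:3](C(F)(F)F)[CH2:5][C:1](=[O:4])[CH2:9]2)cc1` holds a ring of five carbon atoms. C1 carries the carbonyl oxygen O4 and has a methylene carbon on either side, C5 and C9. C5 is joined to C3, which bears the trifluoromethyl group. C9 is joined to C2, which bears an aryl ring with a methoxy group opposite the point of attachment. C2 and C3 are joined by the double bond of the ring.

What does the drawing ask of these atoms? The whole step is drawn as `COc1ccc([C:2]2=[C:3](C(F)(F)F)[CH2:5][C:1](=[O:4])[CH2:9]2)cc1>>COc1ccc([C:2]([C:3](C(F)(F)F)=[CH2:5])=[CH2:9])cc1.[C-:1]#[O+:4]`. The step drawn here, read from left to right, is a cheletropic loss of carbon monoxide from a cyclic ketone to a diene. The bonds C5-C1 and C9-C1 break and leave C1 and O4 as carbon monoxide, `[C-:1]#[O+:4]`. C5-C3 and C2-C9 each rise to a double bond, C3-C2 drops to a single bond, and C1-O4 rises to a triple bond. What remains is the diene `[CH2:9]=[C:2]([C:3](=[CH2:5])C(F)(F)F)c1ccc(OC)cc1`, with the trifluoromethyl group on C3 and the aryl ring on C2.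

What should such a step cost? The forecaster reasoned that carbon-carbon bonding would have to be given up before the new pi bonds and the triple bond of carbon monoxide paid it back. It thought that conjugation with the aryl ring would lower the cost somewhat against the bare ring.

Which of the two bonds to C1 should go ahead? The forecaster reasoned that breaking C5-C1 ahead of C9-C1 would place the developing density on C5. It argued that this density could spread through C3 to C2 and on into the aryl ring. The forecaster assumed that the trifluoromethyl group on C3 would leave this unopposed. The forecaster thought that breaking C9-C1 ahead would put the density on C9 and C3, with the aryl group at the central position contributing little. C5-C1 was therefore expected to lengthen ahead of C9-C1.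

How many stages should the path have, and where should its top lie? The forecaster concluded that the path would still be one event with no intermediate. The forecaster expected a mildly uphill step in electronic energy, with the carbonyl group traded for free carbon monoxide. The transition state should therefore sit near the midpoint of the bond stretching, neither very early nor product-like.

Now the path itself, from the reactant end. The level is B3LYP-D3(BJ)/def2-SVP in the gas phase and the energies are given in electronic energy, unless something else is named; a barrier is counted from the minimum at the reactant end of the path. The charges are IAO charges and the bond orders are of Wiberg's kind, in the IAO basis. The two bonds to look at in the molecule are C5-C1 and C9-C1, each with its length and its bond order. 23% into the stretch of the path in which the bonds change, the electronic energy at B3LYP-D3(BJ)/def2-SVP in the gas phase stands at 38.2 kcal/mol above the minimum at the reactant end of the path; C5-C1 is 1.81 Å long (bond order 0.77), C9-C1 is 1.79 Å long (0.78).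

The next thing to look at is the top of the climb. Where does the transition state lie? The transition state comes at 52% of the stretch of the path in which the bonds change. The blind forecast that the transition state would be central holds: judged by how far the bond changes have come, the transition state is central.

How high is that top? The calculation gives a barrier in electronic energy above the minimum at the reactant end of the path at B3LYP-D3(BJ)/def2-SVP in the gas phase that comes to 56.3 kcal/mol. Right beside it stands a barrier in electronic energy above the minimum at the reactant end of the path at ωB97M-V/def2-TZVP//B3LYP-D3(BJ)/def2-SVP in the gas phase that comes to 57.3 kcal/mol. On the height, the blind forecast of 46.0 kcal/mol for the barrier in electronic energy above the minimum at the reactant end of the path at B3LYP-D3(BJ)/def2-SVP in the gas phase lies 10.3 kcal/mol under the calculated value.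

Does one of the two bonds run ahead of the other, or do they move as a pair? C5-C1 is half changed at 47% of the stretch of the path in which the bonds change, and C9-C1 is half changed at 47% of that stretch. At the transition state, C9-C1 and C5-C1 are about equally far along. The blind forecast that C5-C1 would change before C9-C1 along the path does not hold: along the path C9-C1 and C5-C1 change together.

Past the transition state, the same pair of bonds is the thing to watch. 75% into the stretch of the path in which the bonds change, the electronic energy at B3LYP-D3(BJ)/def2-SVP in the gas phase stands at 49.7 kcal/mol above the minimum at the reactant end of the path; C5-C1 is 2.39 Å long (bond order 0.15), C9-C1 is 2.39 Å long (0.15). The point at 75% of that stretch is not the path's end: its energy stands 19.5 kcal/mol above the minimum at the product end of the path. The calculation assigns the step a reaction energy in electronic energy between the minima at the two ends of the path at B3LYP-D3(BJ)/def2-SVP in the gas phase that comes to 30.2 kcal/mol.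

How many stages does the path run in? The blind forecast that the path would run in one stage holds: the path runs in one stage. This step's reaction energy is better taken from ωB97M-V/def2-TZVP, which on the same geometries gives +25.1 kcal/mol.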